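`C/[CH:9]=[C:4](/C)[C:7](=O)[O:5]N>>C[CH:9]([O:5]N)[C:4](C)=[C:7]=O`

Which carbon of the unsaturated acyl group, the one that bears the methyl group next to the carbonyl or another, becomes the seat of added negative charge on the way to the saddle point?

As drawn, the reactant `C/[CH:9]=[C:4](/C)[C:7](=O)[O:5]N` is an aminooxy ester of a methyl-branched butenoic acid: a carbon-carbon double bond stands next to a carbonyl carbon, and that carbonyl carbon holds an oxygen that in turn holds an amino group. The product `C[CH:9]([O:5]N)[C:4](C)=[C:7]=O` is a ketene whose side chain carries the aminooxy group on a saturated carbon. One bond forms, C9-O5, and one bond breaks, C7-O5. The reacting atoms form a ring of four atoms at the transition state.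

In e, and in the order reactant end of the path, transition state, product end, the labelled atoms bear these IAO charges, at B3LYP-D3(BJ)/def2-SVP: C9 -0.08, 0.12, 0.13; C4 -0.05, -0.21, -0.22; C7 0.48, 0.42, 0.41; O5 -0.25, -0.26, -0.32.

C4 is the alkene carbon that bears a methyl group and is joined directly to the carbonyl carbon; in the product it is the substituted end of the ketene unit. For the atoms of the four-membered ring the calculation finds that the largest shift toward negative charge among the labelled atoms on the way to the transition state is C4's: 0.16 e. C4 is no end of C9-O5; it sits next to that bond, joined to C9. C9 is the other alkene carbon, the one with a hydrogen and a terminal methyl group, and it is the carbon to which the aminooxy oxygen is attached in the product. In the computed charges, on the way to the transition state C9 has become more positive by 0.20 e: the largest such shift among the labelled atoms. As for the place on the path, of the whole shift in charge on the labelled atoms the larger part lies before the transition state.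

In the order given above, the bonds that change have these Wiberg orders (IAO basis, at B3LYP-D3(BJ)/def2-SVP): C9-O5 0.02, 0.48, 0.94; C7-O5 1.08, 0.62, 0.02; C4-C9 1.81, 1.21, 0.97; C7-C4 1.01, 1.37, 1.67.

Over the bonds that form or break (C9-O5 and C7-O5), and not over those that only change their order, the synchronicity at the transition state comes to 0.93; at 1 all of them would have gone through the same share of their change in bond order.

C9-O5 joins the former alkene carbon to the oxygen of the aminooxy group, the oxygen that in the reactant is held by the carbonyl carbon. In the vibrational analysis of the saddle point, C9-O5 makes up 82% of the stretching of the two forming and breaking bonds in the transition state's imaginary mode (505i cm-1): the largest share.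

For the passage of the aminooxy group from the carbonyl carbon to the alkene carbon the computed path shows a barrier in electronic energy above the minimum at the reactant end of the path at ωB97M-V/def2-TZVP//B3LYP-D3(BJ)/def2-SVP in the gas phase that comes to 59.1 kcal/mol.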